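How high is the barrier of the step `COc1cccc([C:5]2=[CH:3][C@@H:1]3O[C@H:4]2[CH:6]=[CH:7]3)c1>>COc1cccc([C:5]#[CH:3])c1.o1[cH:1][cH:7][cH:6][cH:4]1`, and how far does that barrier depend on the way the energy is computed? The step drawn here, read from left to right, is a retro-Diels-Alder loss of an alkyne from a 7-oxanorbornadiene to a furan.

The bonds to be broken are C1-C3 and C4-C5, two carbon-carbon single bonds. Four further bonds change order. C1-C7 rises to a double bond, and C6-C4 rises to a double bond, while C7-C6 drops to a single bond. C5-C3 rises to a triple bond. The step makes no bond between atoms that start apart.

The reactant is a bicycle: a six-membered carbon ring, running C1, C3, C5, C4, C6, C7, with one oxygen bridging C1 and C4. As drawn, that ring holds two double bonds, C5-C3 and C7-C6. C1 and C4 are the bridgeheads, each bearing one hydrogen and bonded to the oxygen, and the oxygen keeps both of its bonds to carbon through the step. C3, C6 and C7 each bear one hydrogen. C5 bears the one substituent of the bicycle, a phenyl ring that carries a methoxy group meta to C5. That ring and its methoxy group stay out of the bonds that change, and the ring stays attached to C5.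

On the right, the five-membered ring of the oxygen, C1, C7, C6 and C4 is a furan with one hydrogen on each of its four carbons, and the new alkyne bears hydrogen on C3 and the methoxyphenyl ring on C5.

Counted from the reactant at its lowest located minimum: electronic energies, gas phase, geometries from B3LYP-D3(BJ)/def2-SVP throughout. This step's barrier is 35.0 kcal/mol at B3LYP/def2-SVP and 35.5 kcal/mol at B3LYP-D3(BJ)/def2-SVP: it moves by +0.5 kcal/mol. Of its class 153 steps are computed alike: for them that move has a median of -0.1 kcal/mol, and eight of ten lie between -0.5 kcal/mol and +0.7 kcal/mol: this step lies inside that span. The class's median move, -0.1 kcal/mol, is small: what counts on a next step of this class computed alike is the allowance: the barrier at B3LYP/def2-SVP with the median added came within 0.8 kcal/mol of the barrier at B3LYP-D3(BJ)/def2-SVP in eight of ten or more of these steps. On this step itself 35.0 kcal/mol with the median added gives 34.9 kcal/mol, 0.6 kcal/mol from the 35.5 kcal/mol at B3LYP-D3(BJ)/def2-SVP: within that allowance.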